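On seeing `CC(C)(C)[C:1]([O:8][CH2:7][CH:9]=[CH2:4])=[S:6]>>CC(C)(C)[C:1](=[O:8])[S:6][CH2:4][CH:9]=[CH2:7]`, the forecaster thought of a single motion running through six atoms. The drawn structures show which atoms these are. On the left, C1 carries the tert-butyl group, a double bond to S6 and a single bond to O8; O8 is joined to the allylic carbon C7, C7 to C9, and C9 by a double bond to the terminal carbon C4. On the right, C1 still carries the tert-butyl group, now with a double bond to O8 and a single bond to S6; S6 is joined to C4, C4 to C9, and C9 by a double bond to C7. The new bond S6-C4 forms and O8-C7 breaks. In the same step S6-C1 drops to a single bond, C1-O8 rises to a double bond, C9-C4 drops to a single bond and C7-C9 rises to a double bond. The step drawn here, read from left to right, is a concerted [3,3] rearrangement of an O-allylic thiono compound to the S-allylic thiolo compound.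

The forecaster reasoned that a carbon-oxygen double bond replacing a weaker carbon-sulfur double bond would provide a strong driving force. The forecaster argued that this gain would lower the barrier, and that the weak thiocarbonyl pi bond and the ease of sulfur in partial bonding at long range would do the same. The barrier should then lie under that of an all-oxygen analogue. The boat arrangement should work the other way. The forecaster expected it to force eclipsing along the array and to align the lone pairs of sulfur and oxygen less well than a chair. The forecaster judged the free-energy barrier from the balance of these effects. The breaking bond O8-C7 should be stretched well past its normal length yet remain partly intact. The forming bond S6-C4 should still be long, short of its final single-bond length. The forecaster reasoned that the large radius of sulfur and the boat arrangement would keep it so. Both bonds should be comparably advanced when scaled to their normal lengths. The forecaster concluded that the transition state would be central.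

The level is ωB97M-V/def2-TZVP//B3LYP-D3(BJ)/def2-SVP in the gas phase and the energies are given in free energy (harmonic, 1 atm), unless something else is named; a barrier is counted from the minimum at the reactant end of the path. In the calculation, the path runs in one stage. The saddle point carries a single imaginary frequency of 442i cm-1. Passing it costs a barrier in free energy (harmonic, 1 atm) above the minimum at the reactant end of the path at ωB97M-V/def2-TZVP//B3LYP-D3(BJ)/def2-SVP in the gas phase that comes to 31.3 kcal/mol. The blind forecast of 30.0 kcal/mol for the barrier in free energy (harmonic, 1 atm) above the minimum at the reactant end of the path at ωB97M-V/def2-TZVP//B3LYP-D3(BJ)/def2-SVP in the gas phase came out 1.3 kcal/mol too low, which counts as a hit. Over the whole step the balance is a reaction energy in free energy (harmonic, 1 atm) between the minima at the two ends of the path at ωB97M-V/def2-TZVP//B3LYP-D3(BJ)/def2-SVP in the gas phase that comes to -15.2 kcal/mol.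

Turning to the geometry, the sulfur side has S6-C4 at 2.55 Å at the transition state, with S6-C4 at 1.84 Å at the product end of the path as its end point. The blind forecast of 2.55 Å for S6-C4 at the transition state came out exactly right, which counts as a hit. The oxygen side runs from O8-C7 at 1.44 Å at the reactant end of the path to O8-C7 at 1.88 Å at the transition state. The forecast of 2.05 Å for O8-C7 came out 0.17 Å too long.

Bond orders are Wiberg bond orders in the IAO basis and charges are IAO charges, at B3LYP-D3(BJ)/def2-SVP. The two bonds drawn as forming and breaking show S6-C4 with a bond order of 0.32 at the transition state and O8-C7 with a bond order of 0.44. Around C1 the computed orders are S6-C1 with a bond order of 1.40 and C1-O8 with a bond order of 1.48. Along the allyl chain the pair is C9-C4 with a bond order of 1.54 and C7-C9 with a bond order of 1.34. The oxygen atom passes from a charge of -0.29 e on O8 at the reactant end of the path to a charge of -0.37 e on O8 at the transition state. The terminal carbon passes from a charge of -0.26 e on C4 at the reactant end of the path to a charge of -0.18 e on C4 at the transition state. S6-C4 stands at 33% of its change in bond order, while O8-C7 stands at 51% of its change in bond order. Turning to the motion itself, of the stretching of the two forming and breaking bonds in the imaginary mode, O8-C7 makes up 76%. Taking the two bonds side by side, O8-C7 is further along than S6-C4 at the transition state. Across the pair, the two forming and breaking bonds have made 42% of their change in bond order on average at the transition state. On the position of the saddle point along the path, the blind forecast that the transition state would be central holds: this is a central transition state.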